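Take the labelled reactant, `C[N+:7](C)([O-:4])[CH:3]1CC(C(F)(F)F)(C(F)(F)F)[CH2:6]1`, and read what sits where. C3 carries N7, and N7 bears two methyl groups and O4. N7 is formally positive and O4 formally negative. Next to C3 stands C6, which carries H6. The ring as drawn has four carbon atoms. The carbon on the far side of C6 bears two trifluoromethyl groups, and a methylene group joins that carbon to C3.

Now write out the whole step: `C[N+:7](C)([O-:4])[CH:3]1CC(C(F)(F)F)(C(F)(F)F)[CH2:6]1>>C[N:7](C)[OH:4].FC(F)(F)C1(C(F)(F)F)C[CH:3]=[CH:6]1`. As drawn, from left to right, this step is a Cope elimination. Which bonds change? H6-O4 forms, H6-C6 breaks, C3-N7 breaks, and C6-C3 rises to a double bond. On the right you find a hydroxylamine and a ring with a double bond.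

What should the energies do? The forecaster pictured O4 reaching over to H6 within the one molecule. It reasoned that the ring would hold H6 on the same side as N7. It also expected a double bond in so small a ring to cost energy already on the way up. A barrier above that of an open-chain amine oxide should result. The forecaster judged the new oxygen-hydrogen bond and carbon-carbon pi bond to outweigh the weak charge-separated nitrogen-oxygen unit and the lost carbon-nitrogen bond. It expected the cost of the new ring to eat into that gain. The reaction should still run downhill.

Now to the numbers: for everything that comes, the level is ωB97M-V/def2-TZVP//B3LYP-D3(BJ)/def2-SVP in the gas phase, the energies are given in electronic energy and a barrier is counted from the reactant at its lowest located minimum, unless something else is named. How high is the pass? The calculation finds a 29.9 kcal/mol barrier at ωB97M-V/def2-TZVP//B3LYP-D3(BJ)/def2-SVP in the gas phase, in electronic energy, above the reactant at its lowest located minimum. The blind forecast of 30.0 kcal/mol for the barrier in electronic energy above the reactant at its lowest located minimum at ωB97M-V/def2-TZVP//B3LYP-D3(BJ)/def2-SVP in the gas phase lies 0.1 kcal/mol over the calculated value and counts as a hit.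

From where do you count? A second starting point is available, and with it you get a 29.9 kcal/mol barrier at ωB97M-V/def2-TZVP//B3LYP-D3(BJ)/def2-SVP in the gas phase, in electronic energy, above the minimum at the reactant end of the path.

Keep the geometries and change the method: what then? One set of structures, the saddle point and the minima on both sides as optimised at B3LYP-D3(BJ)/def2-SVP, gives a barrier in electronic energy above the reactant at its lowest located minimum in the gas phase of 23.5 kcal/mol at B3LYP-D3(BJ)/def2-SVP, 26.8 kcal/mol at B3LYP/6-31G(d), 29.5 kcal/mol at M06-2X/6-311+G(d,p), 30.4 kcal/mol at M06-2X/6-31G(d) and 29.9 kcal/mol at ωB97M-V/def2-TZVP. Now set each of three of these against the geometry's own level. Going from B3LYP-D3(BJ)/def2-SVP to B3LYP/6-31G(d)//B3LYP-D3(BJ)/def2-SVP, in electronic energy in the gas phase, raises the barrier, counted from the reactant at its lowest located minimum, by 3.3 kcal/mol. The next comparison has the same form: going from B3LYP-D3(BJ)/def2-SVP to M06-2X/6-31G(d)//B3LYP-D3(BJ)/def2-SVP, in electronic energy in the gas phase, raises the barrier, counted from the reactant at its lowest located minimum, by 6.9 kcal/mol. The third runs alike: going from B3LYP-D3(BJ)/def2-SVP to M06-2X/6-311+G(d,p)//B3LYP-D3(BJ)/def2-SVP, in electronic energy in the gas phase, raises the barrier, counted from the reactant at its lowest located minimum, by 6.0 kcal/mol.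

Where does the step lead? The path shows an 11.5 kcal/mol reaction energy at ωB97M-V/def2-TZVP//B3LYP-D3(BJ)/def2-SVP in the gas phase, in electronic energy, between the minima at the two ends of the path. Next comes a 9.8 kcal/mol reaction energy at B3LYP-D3(BJ)/def2-SVP in the gas phase, in electronic energy, between the minima at the two ends of the path. The step also has a 16.8 kcal/mol reaction energy at ωB97M-V/def2-TZVP//B3LYP-D3(BJ)/def2-SVP in the gas phase, in electronic energy, between the separate, relaxed molecules of the two sides. The blind forecast of -6.0 kcal/mol for the reaction energy in electronic energy between the separate, relaxed molecules of the two sides at ωB97M-V/def2-TZVP//B3LYP-D3(BJ)/def2-SVP in the gas phase lies 22.8 kcal/mol under the calculated value.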